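`ClC[C:7](CCl)=[O+:4][O-:6].CC[OH:9]`

You begin with the groups at the reacting atoms: two chloromethyl groups sit on C7 of one molecule, and an ethyl group sits on O9 of the other, as the reaction shows: `ClC[C:7](CCl)=[O+:4][O-:6].CC[OH:9]>>CC[O:9][C:7](CCl)(CCl)[O:4][OH:6]`.

As drawn, from left to right, this step is an addition of the O-H bond of a single water or alcohol molecule across a carbonyl oxide, computed in the gas phase.

What are the two molecules on the left? One is the carbonyl oxide `[O-:6][O+:4]=[C:7](CCl)CCl`, a chain of three atoms, C7, O4 and O6, drawn with a double bond between C7 and O4, a formal positive charge on O4 and a formal negative charge on O6. The other is ethanol, `CC[OH:9]`, and its O9 carries the hydrogen H9. What stands on the right? One molecule, `CCOC(CCl)(CCl)OO`, neutral as drawn, holding every atom of the two on the left.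

Which bonds are new? You can find two of them. C7-O9 forms, joining the ethanol oxygen to the carbon of the carbonyl oxide. O6-H9 forms at the end of the chain, giving a hydroperoxide group. Which bond is gone? O9-H9 breaks, so the hydrogen H9 has changed partners between the two oxygens O9 and O6. And the double bond? C7-O4 drops to a single bond. C7 is a carbon with a double bond on the left and a carbon with four single bonds on the right. The formal charges on O4 and O6 are gone on the right.

A single level serves throughout, B3LYP-D3(BJ)/def2-SVP in the gas phase, for geometries and harmonic frequencies too; in this class two molecules become one; the two reaction energies told here are taken between the separate, relaxed molecules of the two sides, as the product side's energy less the reactant side's; free energies are for ideal gases at 298.15 K, each species at 1 atm; the entropy term of a correction is minus that temperature times the change of entropy, so a loss of entropy gives it a plus sign. This step's reaction energy is -49.7 kcal/mol in electronic energy and -34.1 kcal/mol in free energy: a correction of +15.6 kcal/mol. The entropy term alone comes to +12.9 kcal/mol: the product is one molecule where two moved and turned freely, and that motion is now vibration; the rest of the correction, +2.7 kcal/mol, is zero-point energy and thermal enthalpy. Taking every class together, over 30,148 computed steps in which two molecules become one, none larger than 28 non-hydrogen atoms, the corrections centre on a median of +18.1 kcal/mol, with four in five between +16.0 kcal/mol and +19.8 kcal/mol; without a class to go by, the rule by the count of molecules gives the estimate: the electronic reaction energy plus 18.1 kcal/mol, with a margin of 2.1 kcal/mol. That count is mostly of cycloadditions, though, and a whole class of any kind can lie outside its margin, often at about 15 kcal/mol. In this class by itself 124 steps are counted: a median correction of +15.6 kcal/mol, with four in five from +13.7 kcal/mol to +16.6 kcal/mol; this step lies inside that range. On a further step of the class the estimate of the reaction energy in free energy is its electronic reaction energy plus 15.6 kcal/mol, with a margin of 1.9 kcal/mol, and at least four in five of the counted corrections lie that near the median; the margins told here describe the correction's spread, not the reaction energy's accuracy. The rule by the count of molecules, worked on this step, gives -31.6 kcal/mol where the calculation has -34.1 kcal/mol: 2.5 kcal/mol apart, outside that rule's margin of 2.1 kcal/mol. With the class's median, -49.7 kcal/mol plus 15.6 kcal/mol, the estimate for this step, -34.1 kcal/mol, meets the computed value to the tenth; the nearer estimate is the class's.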